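To make and break in `[CH3:1][OH:8].CC/[CH:2]=[N:4]/C>>[CH2:1]=[O:8].CC[CH2:2][NH:4]C`: H1-C1 breaks and H1-C2 forms, carrying H1 from carbon to carbon, and O8-H8 breaks and H8-N4 forms, carrying H8 from oxygen to nitrogen. The molecule giving up both hydrogens is methanol: C1 is its methyl carbon, with H1 among its three hydrogens, and O8 is its hydroxyl oxygen, with H8 as the hydroxyl hydrogen. The molecule taking them up is an imine of propanal: C2 is the imine carbon, bearing an ethyl group and one hydrogen, and N4 is the imine nitrogen, bearing a methyl group. C1-O8 rises to a double bond, leaving formaldehyde with two hydrogens on C1. C2-N4 drops to a single bond in the other product, a secondary amine, where C2 is a methylene carbon bearing the former H1 and N4 bears the former H8.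

We have computed 54 reactions of this reaction's class ourselves and counted them into a card (a summary in numbers, counted over reactions of one class); as drawn, each of them is an uncatalysed transfer of two hydrogens from an alcohol to an imine; they all pair an alkanol, a primary alcohol, or a secondary alcohol with a methyl group on the carbinol carbon, with an imine of formaldehyde, an N-methyl aldimine of another aldehyde or an imine of acetone; they have 7 to 11 non-hydrogen atoms in all. A barrier counts from the separated molecules; all energies are electronic, at ωB97M-V/def2-TZVP//B3LYP-D3(BJ)/def2-SVP in the gas phase. Half of the card's barriers lie under 29.4 kcal/mol, half over it; the middle eight tenths reach from 28.1 kcal/mol to 31.3 kcal/mol. For a member left out, the estimate by the others' median lies 1.0 kcal/mol from its calculated barrier on the mean; it comes within two kcal/mol for 85% of the members. The other members' median gives this reaction 29.4 kcal/mol. This reaction's own calculation finds a barrier of 30.3 kcal/mol. Of the card's barriers eight in ten fill a range, and this one lies inside it. The estimate is 0.9 kcal/mol too low; this miss is about as large as the card's mean error, 1.0 kcal/mol. At the saddle point, H1-C2 spans 1.51 Å to 1.54 Å over the card's middle eight tenths, is estimated at 1.53 Å and calculated at 1.53 Å; H8-N4 spans 1.10 Å to 1.16 Å over the card's middle eight tenths, is estimated at 1.14 Å and calculated at 1.13 Å; H1-C1 spans 1.26 Å to 1.29 Å over the card's middle eight tenths, is estimated at 1.28 Å and calculated at 1.28 Å; O8-H8 spans 1.32 Å to 1.47 Å over the card's middle eight tenths, is estimated at 1.37 Å and calculated at 1.39 Å.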